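The bicyclic reactant carries a methyl group on one bridgehead carbon and, on the ring carbon next to it, a dimethoxyboryl group: `COB(OC)[C@@H]1C[C@@H:5]2[N:8]=[N:2][C@@:4]1(C)[N:7]=[N:9]2>>COB(OC)[C@@H]1C[CH:5]=[N:8][N:2]=[C:4]1C.[N:9]#[N:7]`. The step drawn here, read from left to right, is a retro-Diels-Alder loss of dinitrogen from the bicyclic adduct of an azine and an alkene. C4 is the bridgehead with the methyl group, and it also bears N2 and N7. C5, the other bridgehead, bears one hydrogen, N8 and N9. Three bridges of two atoms each join these two carbons: N2 and N8, doubly bonded to each other; N7 and N9, doubly bonded in the same way; and a two-carbon bridge, with a methylene on the C5 side and, on the C4 side, the carbon that holds one hydrogen and the boron with its two methoxy groups. C4-N7 breaks, and N9-C5 breaks in the same step. The bridge of N7 and N9 leaves as dinitrogen, its two atoms joined by a triple bond. One six-membered ring remains. In that ring C4-N2 rises to a double bond, C5-N8 rises to a double bond, and N8-N2 drops to a single bond, with N2 as the one nitrogen on C4 and N8 as the one nitrogen on C5. Geometries from B3LYP-D3(BJ)/def2-SVP; on them electronic energies in the gas phase, barriers from the reactant at its lowest located minimum. Between B3LYP-D3(BJ)/def2-SVP and B3LYP-D3(BJ)/def2-TZVP this step's barrier moves by -1.1 kcal/mol: from 9.1 kcal/mol to 8.0 kcal/mol. In its class, 376 steps computed alike, the same change comes to -1.3 kcal/mol in the median and to between -1.5 kcal/mol and -1.1 kcal/mol in eight of ten: this step lies at the upper edge of that span. What carries over to a next step computed alike is the barrier at B3LYP-D3(BJ)/def2-SVP plus the class's median, with an allowance of 0.2 kcal/mol, as an estimate of the barrier at B3LYP-D3(BJ)/def2-TZVP: it held in eight of ten or more of these steps. With nothing added this step's barriers at B3LYP-D3(BJ)/def2-SVP and at B3LYP-D3(BJ)/def2-TZVP lie 1.1 kcal/mol apart; the sum with the median, 7.8 kcal/mol, is 0.2 kcal/mol off, within the allowance. The 376 steps counted do not include this step.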